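Two groups stand at the reacting atoms of the reaction as drawn, `CC(=O)[N-:9][N+:1](C)=[CH2:2].O=C[CH:5]=[CH2:7]>>CC(=O)[N:9]1[N:1](C)[CH2:2][CH2:7][C@H:5]1C=O`: an acetyl group on N9 and a formyl group on C5. The step drawn here, read from left to right, is a 1,3-dipolar cycloaddition of an azomethine imine to an alkene.

The azomethine imine `CC(=O)[N-:9][N+:1](C)=[CH2:2]` presents a chain of three atoms, N9, N1 and C2. N9 carries the formal negative charge and the acetyl group, whose carbonyl carbon is bonded directly to it. N1 carries the formal positive charge and a methyl group; a single bond joins it to N9 and a double bond joins it to C2. C2 is a methylene end with two hydrogens and no other substituent.

The alkene `O=C[CH:5]=[CH2:7]` offers two carbons, joined by its double bond. C7 is a terminal methylene end with two hydrogens. C5 carries one hydrogen and the formyl group, whose carbon is bonded directly to it.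

Between the partners, two bonds form. C2-C7 forms between the methylene end of the azomethine imine and the methylene end of the alkene, and N9-C5 forms between the nitrogen bearing the acetyl group and the carbon bearing the formyl group. In the same step C2-N1 drops to a single bond, and C7-C5 drops to a single bond. The nitrogen-nitrogen bond stays in place, and no hydrogen moves.

Both formal charges are gone in the product `CC(=O)[N:9]1[N:1](C)[CH2:2][CH2:7][C@H:5]1C=O`. Its ring has five atoms, in the order N9, N1, C2, C7, C5. The azomethine imine brings N9, N1 and C2 into that ring, and the alkene brings C5 and C7. The acetyl group on N9, the methyl group on N1 and the formyl group on C5 all stay outside the ring, on the atoms that bore them in the partners. C2 and C7 are now two adjacent methylene groups. C5 has four different substituents and is drawn with a defined configuration. The transition state of this path is exo, with the formyl group's carbonyl s-trans to the reacting C7-C5 double bond.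

Energies are electronic, at B3LYP-D3(BJ)/def2-SVP in the gas phase, counted from the complex of the two partners; how far a bond has come means the share made of its change in Wiberg bond order between the path's two ends. The barrier comes to 4.6 kcal/mol, the reaction energy to -36.0 kcal/mol. At the saddle point C2-C7 measures 2.15 Å (bond order 0.39) and N9-C5 measures 2.44 Å (bond order 0.20). At the saddle point the two forming bonds have come 28% of their way on the mean; its class, 120 steps computed alike, has a median of 31%, with eight of ten from 27% to 34%: this step lies at the lower edge of that span. Cut in two at their median reaction energy, -37.5 kcal/mol, these steps part so: the more downhill half has its saddle points at a median of 31%, the other half at 32%: in this class the two halves do not part clearly; this step is of the less downhill half. Beside two other classes computed alike, from the most downhill on, each with its median reaction energy and the median of how far the bonds have come at its saddle points: this step's class, 120 steps: -37.5 kcal/mol, 31%; a [2+2] cycloaddition of a ketene with an alkene to a cyclobutanone, 53 steps: -28.4 kcal/mol, 41%; a Nazarov cyclisation, 34 steps: -2.8 kcal/mol, 45%.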